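`CC/[N:2]=[CH:8]/[CH:6]=[CH:7]\[O:5][SiH:1](C)C>>CC[N:2](/[CH:8]=[CH:6]\[CH:7]=[O:5])[SiH:1](C)C`

`C[SiH:1](C)[O:5]/[CH:7]=[CH:6]\[CH:8]=[N:2]\C1CC1>>C[SiH:1](C)[N:2](C1CC1)/[CH:8]=[CH:6]\[CH:7]=[O:5]`

As drawn, from left to right, either reaction is a 1,5-shift of a silyl group from oxygen to nitrogen.

What stays the same in the ethyl member and the cyclopropyl member is the whole reacting frame. Each molecule has a chain of five atoms, O5, C7, C6, C8 and N2 in that order, with a silyl enol ether at one end and an imine at the other. The silyl group sits on O5, and Si1 carries one hydrogen and two methyl groups. In both reactions the N2-Si1 bond forms and the O5-Si1 bond breaks. The chain then rewrites its bonds: C8-C6 rises to a double bond, C7-O5 rises to a double bond, N2-C8 drops to a single bond and C6-C7 drops to a single bond. The one group that is changed stands on N2, the very atom that takes on silicon. In the ethyl member this group is a two-carbon chain. In the cyclopropyl member it is a three-membered carbon ring, joined through one ring carbon. It stays on N2 throughout, and none of its own bonds changes. Each product is an aldehyde at C7 with an enamine nitrogen at the far end of the chain: N2 now holds Si1, C8 and the group it started with.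

The zero of both barriers is the reactant at its lowest located minimum; the energies at both levels rest on the geometries optimised at B3LYP-D3(BJ)/def2-SVP; no lower barrier is named where the two lie within 1.0 kcal/mol; all barriers here are electronic energies in the gas phase.

For the ethyl member the barrier at M06-2X/def2-TZVP is 4.4 kcal/mol, for the cyclopropyl member it is 9.7 kcal/mol: the ethyl member has the lower barrier, by 5.3 kcal/mol.

At ωB97M-V/def2-TZVP one finds a barrier of 3.4 kcal/mol for the ethyl member and of 8.0 kcal/mol for the cyclopropyl member: the ethyl member has the lower barrier, by 4.6 kcal/mol.

Between M06-2X/def2-TZVP and ωB97M-V/def2-TZVP the two barriers move by -1.0 kcal/mol (the ethyl member) and -1.7 kcal/mol (the cyclopropyl member); taken as the cyclopropyl member's barrier less the ethyl member's, the gap is +5.3 kcal/mol at M06-2X/def2-TZVP and +4.6 kcal/mol at ωB97M-V/def2-TZVP, a move of 0.7 kcal/mol.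

Over 72 counted pairs, made of 62 reactions of this class, barriers move by 1.3 kcal/mol in the median, gaps by 0.4 kcal/mol, each taken without its sign; in eight of ten pairs the gap moves by 0.7 kcal/mol at most; of the 51 pairs whose gap is called at M06-2X/def2-TZVP, the order at ωB97M-V/def2-TZVP is the same in 50, the reverse in none and too close to call in 1; this pair is among those counted.

Turning to a further pair of the class, the estimate of the gap at ωB97M-V/def2-TZVP is the gap at M06-2X/def2-TZVP, to within 0.7 kcal/mol in eight cases of ten; the barriers themselves move at least twice as far: 1.3 kcal/mol in the median against 0.4 kcal/mol; these numbers leave aside how near either level comes to the truth.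

For this pair the gap's move is 0.7 kcal/mol: within the 0.7 kcal/mol that covers eight cases of ten; the ethyl member has the lower barrier at M06-2X/def2-TZVP and at ωB97M-V/def2-TZVP alike: the order holds.

How often such an estimate holds was counted on some computed cases of the class; for further cases it may hold less often.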